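`CC(C)(C)[C:4](=[O:5])[CH:1](O)[OH:2]`

C4 in the reactant `CC(C)(C)[C:4](=[O:5])[CH:1](O)[OH:2]` is a ketone carbon: it bears a tert-butyl group and a double bond to O5. Right next to it stands C1, a hydrated aldehyde carbon, which carries H1 and two hydroxyl groups, one of them O2 with its hydrogen H2, the other unlabelled. The step as drawn is `CC(C)(C)[C:4](=[O:5])[CH:1](O)[OH:2]>>CC(C)(C)[CH:4]([OH:5])[C:1](O)=[O:2]`. Sorted by what happens to the bonds, this step stands with steps that start from one molecule, from two public data sets, recomputed alike, in which likewise a carbon-hydrogen bond forms, a hydrogen-oxygen bond forms, a carbon-hydrogen bond breaks, a hydrogen-oxygen bond breaks, a carbon-oxygen single bond becomes a double bond and a carbon-oxygen double bond becomes a single bond. In the steps of one class the same bonds change and the same ones share an atom; the members have at most 10 non-hydrogen atoms.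

Reactant and product are isomers, and both hydrogens stay within the one molecule. H1 passes from carbon to carbon: C1-H1 breaks and C4-H1 forms. H2 passes from oxygen to oxygen: O2-H2 breaks and O5-H2 forms. C1-O2 rises to a double bond, and C4-O5 drops to a single bond. At the saddle point the reacting atoms C1, H1, C4, O5, H2 and O2 form a ring of six atoms. The product `CC(C)(C)[CH:4]([OH:5])[C:1](=[O:2])O` is a hydroxy acid: C1 is now a carboxylic acid carbon, and C4 is an alcohol carbon bearing the former H1 and the new hydroxyl group O5-H2.

Counted from the minimum at the reactant end of the path: electronic energies, gas phase, geometries from B3LYP-D3(BJ)/def2-SVP throughout. Between M06-2X/def2-TZVP and ωB97M-V/def2-TZVP this step's barrier moves by -1.5 kcal/mol: from 43.1 kcal/mol to 41.6 kcal/mol. Of its class 80 steps are computed alike: for them that move has a median of -0.9 kcal/mol, and eight of ten lie between -1.5 kcal/mol and -0.3 kcal/mol: this step lies at the lower edge of that span. The barrier at ωB97M-V/def2-TZVP of a next step computed alike is estimated by its barrier at M06-2X/def2-TZVP with the class's median added, give or take 0.6 kcal/mol: the sum lay that near in eight of ten or more of the steps counted. Taken as it is, this step's barrier at M06-2X/def2-TZVP misses the one at ωB97M-V/def2-TZVP by 1.5 kcal/mol; the class's median added gives a sum of 42.2 kcal/mol, 0.6 kcal/mol away: within the allowance. The 80 steps counted include this step.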